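How high is the barrier of this step between a boron compound and a ketone, and how far does the number differ from level to level?

Start with what is drawn: `C1CO[B:8]([CH2:1][CH:6]=[CH2:5])O1.N#C[C:2](C#N)=[O:9]>>N#C[C:2](C#N)([CH2:5][CH:6]=[CH2:1])[O:9][B:8]1OCCO1`. On the left, B8 sits in a ring of five atoms, with two oxygens and two carbons beside it. B8 also carries a chain of three carbons through C1; C6 stands in the middle of that chain, and the methylene end C5 is joined to C6 by a double bond. In the partner, C2 carries two cyano groups and is double-bonded to O9. On the right, C2 carries O9, both cyano groups and the chain, now attached through C5, while O9 is joined to B8, which keeps its ring of five.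

Reading across the arrow, C5-C2 forms, B8-O9 forms and C1-B8 breaks. Within the chain, C6-C1 rises to a double bond and C5-C6 drops to a single bond, and O9-C2 drops to a single bond as well. As drawn, from left to right, this step is an allylboration of a ketone with two like groups, in which the allyl group passes to the carbonyl carbon over a ring of six as boron passes to oxygen, giving a boron alkoxide. At the saddle point the reacting atoms form a ring of six atoms, in a boat.

The saddle point and the minima on both sides were optimised at B3LYP-D3(BJ)/def2-SVP in the gas phase, and every other level here is a single point on those structures. What does each of the other levels do to the barrier? And how high is the barrier at each one?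

Energies are given in electronic energy at B3LYP-D3(BJ)/def2-SVP in the gas phase, unless something else is named, and a barrier is counted from the separated molecules.

Take the shifts one at a time, beginning with a change of basis set alone. Here, set against B3LYP-D3(BJ)/def2-SVP, B3LYP-D3(BJ)/6-31G(d)//B3LYP-D3(BJ)/def2-SVP moves the barrier, counted from the separated molecules, by 0.2 kcal/mol, which counts as about the same, both in electronic energy in the gas phase. Next comes a level with another functional and another basis set: set against B3LYP-D3(BJ)/def2-SVP, M06-2X/def2-TZVP//B3LYP-D3(BJ)/def2-SVP raises the barrier, counted from the separated molecules, by 5.8 kcal/mol, both in electronic energy in the gas phase. Then we keep the basis set of the geometry's own level and change the functional: set against B3LYP-D3(BJ)/def2-SVP, PBE0-D3(BJ)/def2-SVP//B3LYP-D3(BJ)/def2-SVP lowers the barrier, counted from the separated molecules, by 2.0 kcal/mol, both in electronic energy in the gas phase.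

Now the barriers themselves, in the same order. The geometry's own level stands at a barrier of 3.5 kcal/mol in electronic energy above the separated molecules at B3LYP-D3(BJ)/def2-SVP in the gas phase. With the change of basis set, the calculation arrives at a barrier of 3.7 kcal/mol in electronic energy above the separated molecules at B3LYP-D3(BJ)/6-31G(d)//B3LYP-D3(BJ)/def2-SVP in the gas phase. The level with another functional and another basis set has a barrier of 9.3 kcal/mol in electronic energy above the separated molecules at M06-2X/def2-TZVP//B3LYP-D3(BJ)/def2-SVP in the gas phase. The remaining level has a barrier of 1.5 kcal/mol in electronic energy above the separated molecules at PBE0-D3(BJ)/def2-SVP//B3LYP-D3(BJ)/def2-SVP in the gas phase, and its count from the complex of the two partners is a barrier of 10.7 kcal/mol in electronic energy above the complex of the two partners at PBE0-D3(BJ)/def2-SVP//B3LYP-D3(BJ)/def2-SVP in the gas phase. Keep basis-set superposition in mind: with a double-zeta basis, partners that sit close use each other's basis functions, so the complex and the saddle point both come out a few kcal/mol too low relative to the separated molecules.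

Now the reaction energies, in the same order again. The geometry's own level has a -47.0 kcal/mol reaction energy in electronic energy between the separate, relaxed molecules of the two sides at B3LYP-D3(BJ)/def2-SVP in the gas phase. The change of basis set brings us to a -47.4 kcal/mol reaction energy in electronic energy between the separate, relaxed molecules of the two sides at B3LYP-D3(BJ)/6-31G(d)//B3LYP-D3(BJ)/def2-SVP in the gas phase. The level with another functional and another basis set has a -51.6 kcal/mol reaction energy in electronic energy between the separate, relaxed molecules of the two sides at M06-2X/def2-TZVP//B3LYP-D3(BJ)/def2-SVP in the gas phase. For the remaining level, the calculation arrives at a -50.1 kcal/mol reaction energy in electronic energy between the separate, relaxed molecules of the two sides at PBE0-D3(BJ)/def2-SVP//B3LYP-D3(BJ)/def2-SVP in the gas phase.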